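`C[N+:6](=[CH2:1])[CH2-:2].C1COC([C:5]#[CH:3])O1`

Nitrogen N6 carries a methyl group and two methylene ends, C1 and C2. N6 bears a formal positive charge, C2 bears a formal negative charge, and C1 is double-bonded to N6. In the alkyne, C3 carries a hydrogen and C5 carries a cyclic acetal, a five-membered ring with two oxygens. The reaction as drawn is `C[N+:6](=[CH2:1])[CH2-:2].C1COC([C:5]#[CH:3])O1>>C[N:6]1[CH2:1][CH:3]=[C:5](C2OCCO2)[CH2:2]1`. The step drawn here, read from left to right, is a 1,3-dipolar cycloaddition of an azomethine ylide to an alkyne. Two bonds form, C1-C3 and C2-C5, and a ring of five atoms closes through N6, C1, C3, C5 and C2. C1-N6 drops to a single bond, and C3-C5 drops to a double bond.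

The forecaster reasoned that the ylide was a high-energy dipole with no stabilising substituents. Its highest occupied orbital should lie very high, and the dipole should be extremely reactive. The acetal should offer no conjugation, which would leave the alkyne essentially unactivated. The forecaster judged that the orbital gap between the partners would still be small enough for a low barrier. The forecaster pictured an early transition state lying above the complex. A strongly exothermic step would be expected. Two pi bonds should give way to two carbon-carbon single bonds, and a charge-separated dipole should become a neutral ring. The forecaster reasoned that the loss of charge separation would supply a large driving force.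

For the energies that now enter, unless something else is named, an energy here is an electronic energy at ωB97M-V/def2-TZVP on geometries from B3LYP-D3(BJ)/def2-SVP in the gas phase and a barrier is counted from the complex of the two partners. The calculation gives a 2.5 kcal/mol barrier at ωB97M-V/def2-TZVP//B3LYP-D3(BJ)/def2-SVP in the gas phase, in electronic energy, above the complex of the two partners. The blind forecast of 6.0 kcal/mol for the barrier in electronic energy above the complex of the two partners at ωB97M-V/def2-TZVP//B3LYP-D3(BJ)/def2-SVP in the gas phase lies 3.5 kcal/mol over the calculated value.

With zero-point energy included, the saddle point has a 3.0 kcal/mol barrier at ωB97M-V/def2-TZVP//B3LYP-D3(BJ)/def2-SVP in the gas phase, in electronic energy with zero-point energy, above the complex of the two partners. The next kind of energy brings a 2.1 kcal/mol barrier at ωB97M-V/def2-TZVP//B3LYP-D3(BJ)/def2-SVP in the gas phase, in enthalpy, above the complex of the two partners. Passing to free energy, the step shows a 4.5 kcal/mol barrier at ωB97M-V/def2-TZVP//B3LYP-D3(BJ)/def2-SVP in the gas phase, in free energy (harmonic, 1 atm), above the complex of the two partners.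

The treatment of low modes after Grimme gives each vibration an entropy between that of a harmonic oscillator and that of a free rotor, closer to the rotor the softer the vibration, while zero-point energy and enthalpy stay harmonic. Under this treatment the saddle point has a 4.1 kcal/mol barrier at ωB97M-V/def2-TZVP//B3LYP-D3(BJ)/def2-SVP in the gas phase, in free energy (low modes after Grimme, 1 atm), above the complex of the two partners. The molar standard state brings a 4.5 kcal/mol barrier at ωB97M-V/def2-TZVP//B3LYP-D3(BJ)/def2-SVP in the gas phase, in free energy (harmonic, 1 M), above the complex of the two partners. With the low modes treated after Grimme, the same standard state brings a 4.1 kcal/mol barrier at ωB97M-V/def2-TZVP//B3LYP-D3(BJ)/def2-SVP in the gas phase, in free energy (low modes after Grimme, 1 M), above the complex of the two partners.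

The path ends in the ring. The reaction has a -82.2 kcal/mol reaction energy at B3LYP-D3(BJ)/def2-SVP in the gas phase, in electronic energy, between the minima at the two ends of the path. The step also shows a -85.2 kcal/mol reaction energy at ωB97M-V/def2-TZVP//B3LYP-D3(BJ)/def2-SVP in the gas phase, in electronic energy, between the minima at the two ends of the path. The blind forecast of -62.0 kcal/mol for the reaction energy in electronic energy between the minima at the two ends of the path at ωB97M-V/def2-TZVP//B3LYP-D3(BJ)/def2-SVP in the gas phase lies 23.2 kcal/mol over the calculated value.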